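`CC[C@@:9]1(c2cccc(C#N)c2)[CH2:5][C:8](=O)[O:2]1`

Groups first, straight off the drawing: C9 carries an ethyl group and a phenyl ring with a cyano group meta to the point of attachment, C8 carries a carbonyl oxygen, and C5 between them is a methylene, all in the step `CC[C@@:9]1(c2cccc(C#N)c2)[CH2:5][C:8](=O)[O:2]1>>CC[C:9](c1cccc(C#N)c1)=[CH2:5].O=[C:8]=[O:2]`.

The step drawn here, read from left to right, is a loss of carbon dioxide from a beta-lactone ([2+2] cycloreversion to an alkene).

On the left stands one molecule, `CC[C@@:9]1(c2cccc(C#N)c2)[CH2:5][C:8](=O)[O:2]1`. Its ring has four atoms: C9, C5, C8 and O2, in that order. O2 is the ring oxygen, bonded to C9 on one side and to the carbonyl carbon C8 on the other. C9 is a stereocentre as drawn, with four different partners: O2, C5, the ethyl group and the aryl ring.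

On the right stand two separate molecules. One is the alkene `[CH2:5]=[C:9](CC)c1cccc(C#N)c1`, with C5 as its terminal methylene and C9 as the inner alkene carbon, which bears the ethyl group and the aryl ring. C9 has three partners there and is no longer a stereocentre. The other is carbon dioxide, `O=[C:8]=[O:2]`, made of C8, O2 and the former carbonyl oxygen.

Two bonds of the ring break: C5-C8 and C9-O2. C5-C9, a single bond on the left, rises to a double bond. O2-C8, also a single bond on the left, rises to a double bond, and C8 ends up with two double bonds to oxygen.

Reaction energies are differences between the separate, relaxed molecules of the two sides; the two levels differ in how the energy is computed, not in the structures: the geometries are those of B3LYP-D3(BJ)/def2-SVP; the comparison is of electronic energies in the gas phase.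

This step's reaction energy reads -8.8 kcal/mol at M06-2X/def2-TZVP and -6.7 kcal/mol at ωB97M-V/def2-TZVP, a shift of +2.1 kcal/mol.

Among the 172 steps counted for this class, the shift has its median at +1.9 kcal/mol; +1.2 kcal/mol to +2.3 kcal/mol holds eight of ten; this step, one of those counted, lies inside that span.

For a further step of this class, add 1.9 kcal/mol to its reaction energy at M06-2X/def2-TZVP to estimate the one at ωB97M-V/def2-TZVP, give or take 0.7 kcal/mol, as far as that span reaches from the median; what the margin covers is the shift's spread among the counted steps, not the error of either level.

Applied to this step, the rule turns -8.8 kcal/mol into -6.9 kcal/mol (plus 1.9 kcal/mol); the calculation at ωB97M-V/def2-TZVP has -6.7 kcal/mol; the difference, 0.2 kcal/mol, is inside the margin.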